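Trust the structures alone, and begin at the reactant end of the path: `[CH:8]#[N+:6][CH2-:9].c1ccc(CC[C:4]#[CH:7])cc1>>c1ccc(CC[C:4]2=[CH:7][CH:8]=[N:6][CH2:9]2)cc1`. As drawn, from left to right, this step is a 1,3-dipolar cycloaddition of a nitrile ylide to an alkyne.

Read the left side atom by atom. In the nitrile ylide, C8 carries one hydrogen and is triply bonded to N6. N6 bears the formal positive charge and is joined to C9, a methylene end that bears the formal negative charge. The alkyne ends in C7, which carries one hydrogen and is triply bonded to C4. C4 carries a two-carbon chain, and that chain ends in a phenyl ring.

Now the right side. The product holds a five-membered ring beside the phenyl ring. Walk round it: C4, C7, C8, N6, C9, and back to C4. Two bonds form, C8-C7 and C9-C4. C7-C4 and C8-N6, both triple on the left, are drawn double in the ring. C7 and C8 each keep their hydrogen, and C9 keeps its two.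

The drawing names the bonds to make; it gives no path, no height and no order of events. The rest calls for numbers, and their terms come first. In what follows, unless something else is named, an energy here is an electronic energy at B3LYP-D3(BJ)/def2-SVP in the gas phase, and a barrier is counted from the complex of the two partners. Likewise, bond orders are Wiberg bond orders in the IAO basis and charges are IAO charges.

Take the two pairs of atoms that must bond, C8 with C7 and C9 with C4. How long are C8-C7 and C9-C4 at a point on the climb? 25% into the stretch of the path in which the bonds change, the electronic energy at B3LYP-D3(BJ)/def2-SVP in the gas phase stands at 12.6 kcal/mol above the complex of the two partners; C8-C7 is 2.43 Å long (bond order 0.22), C9-C4 is 2.48 Å long (0.20).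

The same four atoms, C8, C7, C9 and C4, stay under watch. Where does the transition state lie? The transition state lies at 26% of the stretch of the path in which the bonds change. Judged by how far the bond changes have come at the transition state, 21% on average (under 40% early, over 60% late), the transition state is early; the per cent of the stretch says where it lies on the way, which is another measure.

How high does the path stand there? The calculation finds a barrier in electronic energy above the complex of the two partners at B3LYP-D3(BJ)/def2-SVP in the gas phase that comes to 12.6 kcal/mol, and beside it stands a barrier in electronic energy above the complex of the two partners at ωB97M-V/def2-TZVP//B3LYP-D3(BJ)/def2-SVP in the gas phase that comes to 14.2 kcal/mol.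

Is C9-C4 any further on than C8-C7 at that saddle point? C9-C4 and C8-C7 are about equally far along at the transition state. And over the whole stretch, do the two change together or one after the other? Along the path C9-C4 and C8-C7 change together. The path runs in one stage. At what per cent of the stretch is each of them half changed? C8-C7 is half changed at 50% of the stretch of the path in which the bonds change, and C9-C4 is half changed at 47% of that stretch.

Test the two new links once more, by label. How long are C8-C7 and C9-C4 near the close of the stretch, and what orders do they show? 98% into the stretch of the path in which the bonds change, the electronic energy at B3LYP-D3(BJ)/def2-SVP in the gas phase stands at 75.1 kcal/mol below the complex of the two partners; C8-C7 is 1.59 Å long (bond order 1.04), C9-C4 is 1.63 Å long (0.97). The point at 98% of that stretch is not the path's end: its energy stands 11.6 kcal/mol above the minimum at the product end of the path. Computed for the whole step is a -86.7 kcal/mol reaction energy in electronic energy between the minima at the two ends of the path at B3LYP-D3(BJ)/def2-SVP in the gas phase.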